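Bonds to make and break in `COCC1(C)CC[C:8](=[O+:9][O-:4])[CH2:1]C1>>COC[C@]1(C)CC[C:8]([O:9][OH:4])=[CH:1]C1`: H1-O4 forms, H1-C1 breaks. The step drawn here, read from left to right, is a 1,4-shift of a hydrogen from the syn alkyl group of a carbonyl oxide to its end oxygen.

Reading the reactant: the ring is six-membered, and one ring carbon is quaternary, with a methyl group and a methoxymethyl group on it. That side chain is drawn the same on both sides of the arrow. C8 stands opposite the quaternary carbon in the ring. Both ring neighbours of C8 are methylene groups, and the drawing takes H1 from the one labelled C1, which keeps its other hydrogen. C8 is double-bonded to O9, which carries a formal plus charge, and O9 is single-bonded to O4, which carries a formal minus charge. The atoms C1, C8, O9 and O4 form a chain, and H1 has to cross from one end of it to the other.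

On the right of the arrow, C1-C8 rises to a double bond and C8-O9 drops to a single bond. The oxygen-oxygen bond is drawn single on both sides, neither O9 nor O4 carries a formal charge any more, and O4 holds the former H1. The ring stays six-membered. So the bonds to keep an eye on are H1-C1 and H1-O4 for the hydrogen, C1-C8 and C8-O9 for the backbone of the chain.

Conventions for these notes: unless something else is named, an energy here is an electronic energy at B3LYP-D3(BJ)/def2-SVP in the gas phase and a barrier is counted from the minimum at the reactant end of the path, and bond orders are Wiberg bond orders in the IAO basis. The path runs in one stage.

Take H1 between C1 and O4: 26% of the way along the stretch of the path in which the bonds change, the electronic energy at B3LYP-D3(BJ)/def2-SVP in the gas phase lies 13.0 kcal/mol above the minimum at the reactant end of the path; H1-O4 measures 1.53 Å (bond order 0.23), H1-C1 measures 1.23 Å (0.65). Where does the transition state lie? The transition state comes at 35% of the stretch of the path in which the bonds change. And H1 at that point, between C1 and O4? 35% of the way along the stretch of the path in which the bonds change, the electronic energy at B3LYP-D3(BJ)/def2-SVP in the gas phase lies 15.0 kcal/mol above the minimum at the reactant end of the path; H1-O4 measures 1.38 Å (bond order 0.36), H1-C1 measures 1.34 Å (0.50). How far have the forming and breaking bonds come there? Early or late is judged here by the bond orders: on average the two forming and breaking bonds have come 42% of their way at the transition state (early under 40%, late over 60%), which makes it central; the place on the way, in per cent of the stretch, is a second measure.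

How high is the barrier? The climb comes out as a 15.0 kcal/mol barrier above the minimum at the reactant end of the path, in electronic energy at B3LYP-D3(BJ)/def2-SVP in the gas phase. Beside it stands a 15.0 kcal/mol barrier above the minimum at the reactant end of the path, in electronic energy at ωB97M-V/def2-TZVP//B3LYP-D3(BJ)/def2-SVP in the gas phase.

H1-O4 and H1-C1 again, on the other side of the transition state: 97% of the way along the stretch of the path in which the bonds change, the electronic energy at B3LYP-D3(BJ)/def2-SVP in the gas phase lies 10.3 kcal/mol below the minimum at the reactant end of the path; H1-O4 measures 0.98 Å (bond order 0.81), H1-C1 measures 2.02 Å (0.04). At 97% of that stretch the path is not yet at its end: the energy there lies 8.2 kcal/mol above the minimum at the product end of the path. The step has a reaction energy of -18.5 kcal/mol between the minima at the two ends of the path, in electronic energy at B3LYP-D3(BJ)/def2-SVP in the gas phase.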